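`CCCc1ccc(-[c:1]2[n:7][s:3][c:5](=O)[o:9]2)o1`

Note to self, so I can redo this one cold. Start with what sits on the reacting atoms. C1 is a carbon of a five-membered ring and is bonded to N7 and O9. It also carries a furan ring, joined through the furan carbon next to the furan oxygen. The propyl group sits on the carbon at the other side of that oxygen. Going round the five-membered ring, N7 is bonded to S3, S3 to C5, and C5 to O9. C5 also carries the carbonyl oxygen, so it sits between sulfur and oxygen with no carbon substituent. The reaction as drawn is `CCCc1ccc(-[c:1]2[n:7][s:3][c:5](=O)[o:9]2)o1>>CCCc1ccc([C:1]#[N+:7][S-:3])o1.O=[C:5]=[O:9]`.

As drawn, from left to right, this step is a loss of carbon dioxide from a 1,3,4-oxathiazol-2-one to a nitrile sulfide.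

From the drawing, C1-O9 and S3-C5 both break. C5 leaves with O9 and its carbonyl oxygen. The product on the furan is drawn with a triple bond between C1 and N7, a positive charge on N7 and a negative charge on S3.

What would the energy do, from the structures alone? The forecaster reasoned that carbon dioxide would be an exceptionally stable molecule to lose, and that this would pull the reaction energy down. The forecaster reasoned that the nitrile sulfide would be a high-energy dipole with a weak nitrogen-sulfur linkage. The product pair would then get no strong electronic stabilization. The furan ring should delocalize positive character on nitrogen and lower both barrier and reaction energy somewhat. The forecaster judged that the cost of stretching two bonds would dominate the barrier. The forecaster concluded that the products would lie above the reactant in electronic energy.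

Now the numbers. The level is ωB97M-V/def2-TZVP//B3LYP-D3(BJ)/def2-SVP in the gas phase and the energies are given in electronic energy, unless something else is named; a barrier is counted from the reactant at its lowest located minimum. Reaching the saddle point takes a barrier of 42.9 kcal/mol in electronic energy above the reactant at its lowest located minimum at ωB97M-V/def2-TZVP//B3LYP-D3(BJ)/def2-SVP in the gas phase. On the height of that climb, the blind forecast of 33.0 kcal/mol for the barrier in electronic energy above the reactant at its lowest located minimum at ωB97M-V/def2-TZVP//B3LYP-D3(BJ)/def2-SVP in the gas phase came out 9.9 kcal/mol too low.

The path offers a second place to start the count, the minimum at its reactant end. Starting there, the calculation has a barrier of 42.1 kcal/mol in electronic energy above the minimum at the reactant end of the path at ωB97M-V/def2-TZVP//B3LYP-D3(BJ)/def2-SVP in the gas phase.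

Next, the level, on the same geometries throughout. On the geometries optimised at B3LYP-D3(BJ)/def2-SVP, the saddle point's and those of the minima on both sides, the barrier in electronic energy above the reactant at its lowest located minimum in the gas phase comes to 35.1 kcal/mol at B3LYP-D3(BJ)/def2-SVP, 39.9 kcal/mol at M06-2X/6-311+G(d,p), 43.0 kcal/mol at M06-2X/6-31G(d), 42.3 kcal/mol at M06-2X/def2-TZVP and 42.9 kcal/mol at ωB97M-V/def2-TZVP. The shifts against the geometry's own level come next, for one functional with three basis sets. In electronic energy in the gas phase, the change from B3LYP-D3(BJ)/def2-SVP to M06-2X/6-31G(d)//B3LYP-D3(BJ)/def2-SVP raises the barrier, counted from the reactant at its lowest located minimum, by 7.9 kcal/mol. With the second basis set, in electronic energy in the gas phase, the change from B3LYP-D3(BJ)/def2-SVP to M06-2X/6-311+G(d,p)//B3LYP-D3(BJ)/def2-SVP raises the barrier, counted from the reactant at its lowest located minimum, by 4.8 kcal/mol. With the third, in electronic energy in the gas phase, the change from B3LYP-D3(BJ)/def2-SVP to M06-2X/def2-TZVP//B3LYP-D3(BJ)/def2-SVP raises the barrier, counted from the reactant at its lowest located minimum, by 7.2 kcal/mol.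

Last, where the step leads. The path ends on a reaction energy in electronic energy between the minima at the two ends of the path at ωB97M-V/def2-TZVP//B3LYP-D3(BJ)/def2-SVP in the gas phase that comes to 17.5 kcal/mol. The calculation also reports a reaction energy in electronic energy between the minima at the two ends of the path at B3LYP-D3(BJ)/def2-SVP in the gas phase that comes to 7.8 kcal/mol. Next comes a reaction energy in electronic energy between the separate, relaxed molecules of the two sides at ωB97M-V/def2-TZVP//B3LYP-D3(BJ)/def2-SVP in the gas phase that comes to 21.8 kcal/mol. The blind forecast of 8.0 kcal/mol for the reaction energy in electronic energy between the separate, relaxed molecules of the two sides at ωB97M-V/def2-TZVP//B3LYP-D3(BJ)/def2-SVP in the gas phase came out 13.8 kcal/mol too low.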